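Notes on one step, for later: `C[C:4](C)=[N+:1]=[N-:3].COC(=O)C[C:5](C)=[CH2:8]>>COC(=O)C[C@:5]1(C)[C:4](C)(C)[N:1]=[N:3][CH2:8]1`.

The forecaster's first thought on these structures was that the C4-C5 bond would bring two fully substituted carbons together. Reading the drawing: C4 carries two methyl groups and N3 is the terminal nitrogen. C5 carries a methyl group and the methylene that leads to the ester group, and C8 is the bare methylene end of the alkene. Two bonds form, C4-C5 and N3-C8, closing a five-membered ring. C4-N1 and C5-C8 each drop to a single bond.

The step drawn here, read from left to right, is a 1,3-dipolar cycloaddition of a diazo compound to an alkene.

Partner A is `C[C:4](C)=[N+:1]=[N-:3]`, which bears N1, N3 and C4, and partner B is `[CH2:8]=[C:5](C)CC(=O)OC`, which bears C5 and C8.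

The forecaster reasoned that the new carbon-carbon bond would form with more difficulty than the other one. It expected N3 to reach the bare methylene carbon C8 with less trouble. The forecaster inferred that C4-C5 would be somewhat longer than N3-C8 at the transition state. It expected both distances to stay clearly above their final values. The forecaster judged the transition state to be central, because the ring would already be closing clearly through both bonds. On the barrier, the forecaster reasoned that the methyl groups on C4 would make the dipole more nucleophilic. The forecaster judged the alkene to be unactivated because its ester group would sit one methylene away from C5. It argued that three things would push the barrier upward: the meeting of the two fully substituted carbons, the twisting of the alkene substituents out of plane and the lack of an activating group on the alkene.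

Now the calculation. The saddle point carries a single imaginary frequency of 427i cm-1, and the path has a single stage.

Taking the carbon-carbon bond, the optimised structure has C4-C5 measuring 2.36 Å at the transition state, on the way to C4-C5 measuring 1.57 Å at the product end of the path. The blind forecast of 2.40 Å for C4-C5 at the transition state proved 0.04 Å too long, which counts as a hit. At the nitrogen end, the saddle point shows N3-C8 measuring 2.17 Å, next to N3-C8 measuring 1.48 Å at the product end of the path. The blind forecast of 2.30 Å for N3-C8 at the transition state proved 0.13 Å too long, which counts as a hit. As for the imaginary mode itself, of the stretching of the two forming bonds in the imaginary mode, C4-C5 makes up 53%, and of the stretching of the two forming bonds in the imaginary mode, N3-C8 makes up 47%.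

How far have the bonds come? Here bond orders are Wiberg bond orders in the IAO basis and charges are IAO charges, at B3LYP-D3(BJ)/def2-SVP. The structure has a C4-C5 bond order of 0.32 at the transition state and an N3-C8 bond order of 0.35. Across the other three ring bonds it has a C4-N1 bond order of 1.24, a C5-C8 bond order of 1.53 and an N1-N3 bond order of 2.25. In terms of progress, C4-C5 has made 34% of its change in bond order, and N3-C8 has made 35% of its change in bond order. On average the two forming bonds stand at 35% of their change in bond order, and the pair has a synchronicity of 0.98 at the transition state. At the transition state, N3-C8 and C4-C5 are about equally far along. Where the saddle point sits on the path: the blind forecast that the transition state would be central does not hold: the saddle point is early.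

Energies next. Unless the sentence names something else, read every energy as electronic energy at ωB97M-V/def2-TZVP on geometries from B3LYP-D3(BJ)/def2-SVP in the gas phase and every barrier as measured from the separated molecules. Over the whole step the calculation gives a reaction energy that comes to -39.5 kcal/mol in electronic energy between the separate, relaxed molecules of the two sides at ωB97M-V/def2-TZVP//B3LYP-D3(BJ)/def2-SVP in the gas phase.

Split by partner, the 19.6 kcal/mol of electronic energy to distort partner A, the 10.7 kcal/mol of electronic energy to distort partner B and the electronic interaction energy of -17.8 kcal/mol between them add up to the barrier of 12.5 kcal/mol in electronic energy above the separated molecules at B3LYP-D3(BJ)/def2-SVP in the gas phase.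

The medium comes next, and the barrier, counted from the separated molecules, moves by 0.1 kcal/mol on the way from the gas phase into the SMD (solvation model based on density) continuum model of acetonitrile, at B3LYP-D3(BJ)/def2-SVP, in electronic energy: the two values count as about the same. Likewise, the barrier, counted from the separated molecules, moves by 0.5 kcal/mol on the way from the gas phase into the SMD (solvation model based on density) continuum model of toluene, at B3LYP-D3(BJ)/def2-SVP, in electronic energy: the two values count as about the same.

Then the height itself: on the geometries optimised at B3LYP-D3(BJ)/def2-SVP, the saddle point's and those of the minima on both sides, the barrier in electronic energy above the separated molecules in the gas phase comes to 12.5 kcal/mol at B3LYP-D3(BJ)/def2-SVP, 12.4 kcal/mol at PBE0-D3(BJ)/def2-SVP, 15.9 kcal/mol at ωB97X-D/6-311+G(d,p), 18.3 kcal/mol at ωB97X-D/def2-TZVP and 16.3 kcal/mol at ωB97M-V/def2-TZVP. The blind forecast of 18.0 kcal/mol for the barrier in electronic energy above the separated molecules at ωB97M-V/def2-TZVP//B3LYP-D3(BJ)/def2-SVP in the gas phase proved 1.7 kcal/mol too high, which counts as a hit.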